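Two bonds have to break in `FC(F)(F)[c:1]1[n:5][n:8][n:9](C2CC2)[n:6]1>>FC(F)(F)[C:1]#[N+:6][N-:9]C1CC1.[N:5]#[N:8]`: C1-N5 and N9-N8. As drawn, from left to right, this step is a loss of dinitrogen from a 2,5-disubstituted tetrazole to a nitrile imine.

The reactant is a tetrazole, a five-membered ring of one carbon and four nitrogen atoms. Around the ring, C1 is bonded to N5 and N6, N5 to N8, N8 to N9, and N9 to N6. Two ring atoms carry substituents: C1 bears a trifluoromethyl group, and N9 bears a cyclopropyl group. N5, N8 and N6 carry no substituent, and the reactant as drawn has no formal charge. C1 and N9 are not neighbours in the ring: N6 stands between them on one side, and N5 and N8 stand between them on the other.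

The two bonds that break, C1-N5 and N9-N8, are the ring bonds on either side of the pair N5 and N8. Cutting both opens the ring and divides its atoms into two sets, N5 with N8, and C1 with N6 and N9. Each bond between these atoms in the products is already a ring bond in the reactant: C1-N6, N6-N9 and N8-N5. The trifluoromethyl and cyclopropyl groups are the same on both sides of the arrow, and each stays on its atom. One molecule thus gives two.

N5 and N8 leave as dinitrogen, joined by a triple bond. The other product is an open chain in which C1 bears the trifluoromethyl group and a triple bond to N6, N6 bears a formal positive charge, and N9 bears a formal negative charge and the cyclopropyl group.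

Counted from the reactant at its lowest located minimum; in this class one molecule passes through the saddle point; all at B3LYP-D3(BJ)/def2-SVP, geometries and harmonic frequencies too, as an ideal gas at 298.15 K and 1 atm. From electronic to Gibbs free energy a barrier adds three changes: zero-point energy, thermal enthalpy, and entropy times minus the temperature. 43.9 kcal/mol in electronic energy, 39.8 kcal/mol in free energy: a correction of -4.1 kcal/mol. One molecule keeps its translation and nearly all its rotation: the entropy term alone comes to -1.1 kcal/mol. Over 197 counted reactions of the class: a median of -4.7 kcal/mol, -5.0 kcal/mol to -4.1 kcal/mol for four in five; here it lies at the upper end of that range. For a further reaction of the class: its electronic barrier less 4.7 kcal/mol, margin 0.6 kcal/mol: enough in at least four of five counted reactions. Here: 39.2 kcal/mol with the median correction, 39.8 kcal/mol by the calculation: 0.6 kcal/mol apart, inside the margin.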